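Bonds to make and break, from `CCC/C(C)=[C:4]1/[CH2:3][C:9](=O)[O:1]1>>CCCC(C)=[C:4]=[O:1].O=[C:9]=[CH2:3]`: C3-C4 and C9-O1 break, none forms, and the ring comes apart into two molecules. These two bonds share no atom, and each of the four ring atoms sits in one of them. The reactant is a lactone with a four-membered ring. O1 is the ring oxygen, joined to the carbonyl carbon C9 and to C4. C3 is a methylene carbon between C4 and C9, and it bears two hydrogens and no other group. C4 and C9 stand across the ring from each other. C4 bears an exocyclic double bond to a carbon that carries a methyl group and an unbranched propyl chain. C9 bears the carbonyl oxygen. Both products are ketenes. O1-C4 rises to a double bond, and C4 is now the central carbon of the ketene with the methyl and propyl groups, with O1 as its oxygen. C3-C9 rises to a double bond, and C9 is now the central carbon of the unsubstituted ketene, with C3 as its methylene end.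

54 reactions that we have computed ourselves make up a card (the numbers of one class's reactions, counted together) of this reaction's class: each is, as drawn, a [2+2] cycloreversion of a 4-alkylidene beta-lactone to two ketenes; they all start from a beta-lactone with no group at position 3 and an exocyclic double bond at position 4 whose outer carbon bears either one group or methyl and a second group, a 4-isopropylidene beta-lactone with one group at position 3, or a 4-methylene beta-lactone with methyl and a second group at position 3. The level is ωB97M-V/def2-TZVP//B3LYP-D3(BJ)/def2-SVP in the gas phase, the energies are electronic, and a barrier counts from the minimum at the reactant end of the path. The barriers on the card centre on a median of 49.7 kcal/mol and, for eight of ten, stay between 45.1 kcal/mol and 54.1 kcal/mol. How far the median of the others carries as an estimate, the members show: left out in turn and given it, they are missed by 2.6 kcal/mol on the mean; for 52% of them it lies within two kcal/mol. For this reaction the estimate, the median of the other members, is 49.6 kcal/mol. 54.4 kcal/mol is the barrier from this reaction's own calculation. That lies over the upper end of the span of the card's middle eight tenths. The estimate stands 4.8 kcal/mol too low, which is larger than the 2.6 kcal/mol that the card errs by on the mean. At the saddle point, C3-C4 spans 1.61 Å to 1.77 Å over the card's middle eight tenths, is estimated at 1.65 Å and calculated at 1.63 Å; C9-O1 spans 2.32 Å to 2.46 Å over the card's middle eight tenths, is estimated at 2.41 Å and calculated at 2.47 Å.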